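Which bonds are made and lost in the step `C/[N+:6]([CH2-:5])=[CH:1]\[C:7](C)=O.c1cc([C:3]#[CH:2])ccn1>>C[N:6]1[CH2:5][CH:2]=[C:3](c2ccncc2)[C@@H:1]1[C:7](C)=O`, and where does this step stand among the steps of its class?

C1 carries one hydrogen and an acetyl group, joined through its carbonyl carbon C7, and it is double-bonded to N6, which also bears a methyl group and the methylene carbon C5. C3 carries the pyridine ring, at the ring carbon opposite the ring nitrogen, and C2, at the other end of the triple bond, carries one hydrogen. As drawn, from left to right, this step is a 1,3-dipolar cycloaddition of an azomethine ylide to an alkyne.

The ylide is neutral overall, with a formal positive charge on N6 and a formal negative charge on C5. Its partner is an ethynylpyridine, a terminal alkyne. The one product is a dihydropyrrole that is also a ketone, built on a five-membered ring holding one nitrogen atom. Two bonds form. The new bond C1-C3 links the acetyl-bearing carbon of the ylide to the pyridine-bearing carbon of the alkyne, and the new bond C5-C2 links the methylene carbon to the terminal carbon of the alkyne. No drawn bond breaks, and the product carries no formal charges. C3-C2 is drawn triple on the reactant side and double on the product side. The double bond at N6 in the ylide is drawn as a single bond in the product, where N6 is an amine nitrogen bonded to three carbons. C1 is a stereocentre in the product, with hydrogen, the acetyl group, N6 and C3 as its four different substituents, and the drawing gives it one configuration.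

A reaction energy is the difference between the separate, relaxed molecules of the two sides; electronic energies in the gas phase are used throughout; only the level of the energy changes: the geometries are those of B3LYP-D3(BJ)/def2-SVP. For this step the calculation gives a reaction energy of -72.7 kcal/mol at B3LYP-D3(BJ)/def2-SVP and of -76.5 kcal/mol at ωB97M-V/def2-TZVP; the shift is -3.8 kcal/mol. Over 482 counted steps of this class, the same change of level shifts the reaction energy by -3.8 kcal/mol in the median, by -5.5 kcal/mol to -1.4 kcal/mol in eight of ten; this step, one of those counted, lies inside that span. With a further step of this class in hand, its reaction energy at B3LYP-D3(BJ)/def2-SVP less 3.8 kcal/mol stands for the one at ωB97M-V/def2-TZVP, with a margin of 2.4 kcal/mol, as far as that span reaches from the median; what the margin covers is the shift's spread among the counted steps, not the error of either level. On this step -72.7 kcal/mol less 3.8 kcal/mol gives -76.5 kcal/mol, which is the value computed at ωB97M-V/def2-TZVP to the tenth.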